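Which bonds change in the step `O=S(=O)(c1ccccc1)[CH:5]=[N+:7]=[N-:9].CS[C:2]#[CH:4]>>CS[C:2]1=[CH:4][N:9]=[N:7][C@@H:5]1S(=O)(=O)c1ccccc1`, and how high is its barrier?

C5-C2 and N9-C4 are the two new bonds that have to be made. No bond has to break outright. C5-N7 drops to a single bond, and C2-C4 drops to a double bond. N9-N7 is drawn as a double bond on both sides of the arrow.

The diazo compound `[N-:9]=[N+:7]=[CH:5]S(=O)(=O)c1ccccc1` offers a chain of three atoms, C5, N7 and N9, with a double bond between each neighbouring pair. N7 carries a formal plus charge and N9 a formal minus charge. C5 bears a hydrogen and a phenylsulfonyl group. The alkyne `[CH:4]#[C:2]SC` has a triple bond between C2 and C4, with the methylthio group on C2 and a hydrogen on C4.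

The two ends of the chain meet the two ends of the triple bond. C5 joins C2, the carbon that bears sulfur, and N9 joins C4, the carbon that bears hydrogen. The product `CS[C:2]1=[CH:4][N:9]=[N:7][C@@H:5]1S(=O)(=O)c1ccccc1` therefore has a five-membered ring, running C5, N7, N9, C4, C2 and back to C5. That ring holds double bonds at C2-C4 and N9-N7, and the formal charges of the diazo unit are gone. C5 now has four neighbours, namely hydrogen, sulfur, N7 and C2, and it is drawn as a stereocentre. The two sulfur groups stand on neighbouring ring atoms, C5 and C2.

At the transition state the reacting atoms C5, N7, N9, C4 and C2 form a ring of five atoms. What remains is the height of that saddle point.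

Each number in a solvent rests on single points at the gas-phase geometries, in electronic energy at B3LYP-D3(BJ)/def2-SVP, and is set against the gas phase; the barrier is counted from the complex of the two partners; up to 0.5 kcal/mol counts as about the same. For this step the calculation finds a barrier of 18.6 kcal/mol in the gas phase. Acetonitrile raises the barrier by 0.7 kcal/mol in the conductor-like model and leaves it unchanged to the tenth of a kcal/mol in SMD: the second counts as about the same as in the gas phase. C2 keeps its methylthio group through the step, and C4 keeps its hydrogen. Toluene raises the barrier by 0.4 kcal/mol in the conductor-like model and lowers it by 0.4 kcal/mol in SMD: both count as about the same as in the gas phase. C5 likewise keeps its hydrogen and its phenylsulfonyl group. Between the two solvents in the conductor-like model the barrier differs by 0.3 kcal/mol, which counts as about the same. By charge is meant the IAO charge. The labelled atoms are C5, N7 and N9 of the diazo unit and C2 and C4 of the triple bond; at them C5-C2 and N9-C4 form, C5-N7 drops to a single bond, C2-C4 drops to a double bond, and N9-N7 stays drawn as a double bond. Signs aside, the labelled atoms bear 0.23 e less charge at the transition state than at the reactant end of the path. Of every 100 steps computed alike whose labelled atoms bear over 0.10 e less charge, signs aside, at the transition state, acetonitrile in the conductor-like model lowers the barrier in 30, leaves it about the same in 35 and raises it in 35: this step is one of the 35 with the higher barrier; in SMD acetonitrile leaves this step's barrier about the same.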